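Look at the drawn structures with me, and start with what sits on the reacting atoms. One molecule is `ClC=[C:8]=[O:5]`. C8 carries O5 by a double bond, and on its other side C8 is double-bonded to a carbon that bears a chlorine atom and a hydrogen. The other molecule is `C[C:7](C)=[C:3]=O`. C3 carries an oxygen by a double bond, and it is also double-bonded to C7, which bears two methyl groups. In both molecules, then, the central carbon has two double bonds and two neighbours.

Now look across the arrow. The molecule on the right, `C[C:7]1(C)/[C:8](=C/Cl)[O:5][C:3]1=O`, holds a four-membered ring. Walk round that ring and you meet C7 with its two methyl groups, then C8, then O5, then C3, and then C7 again. C8 keeps a double bond to the carbon that bears the chlorine, outside the ring, and C3 keeps its oxygen as a carbonyl group.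

Which bonds change? Two bonds form: C7-C8 and C3-O5. C7-C3 drops to a single bond, and C8-O5 drops to a single bond. The step drawn here, read from left to right, is a [2+2] cycloaddition of two ketenes to a 4-alkylidene beta-lactone (the diketene type).

So here is what you want to find out. Where along the path does the transition state lie? How high is it? And do the two new bonds change together or one after the other?

Let me settle the terms for the numbers: what follows is electronic energy at B3LYP-D3(BJ)/def2-SVP in the gas phase wherever nothing else is named, with each barrier counted from the complex of the two partners. Also, bond orders are Wiberg bond orders in the IAO basis.

Now walk the path from the reactant end, and keep your eye on the two new bonds, C7-C8 and C3-O5. At 26% of the stretch of the path in which the bonds change the electronic energy at B3LYP-D3(BJ)/def2-SVP in the gas phase is 10.7 kcal/mol above the complex of the two partners, with C7-C8 at 1.99 Å (bond order 0.36), C3-O5 at 2.74 Å (0.05).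

Go on to the saddle point of the path. Where does it stand? The transition state comes at 47% of the stretch of the path in which the bonds change, and judged by how far the bond changes have come, the transition state is central.

How high is that saddle point, you ask? The calculation has a barrier in electronic energy above the complex of the two partners at B3LYP-D3(BJ)/def2-SVP in the gas phase that comes to 13.5 kcal/mol. Right beside it stands a barrier in electronic energy above the complex of the two partners at ωB97M-V/def2-TZVP//B3LYP-D3(BJ)/def2-SVP in the gas phase that comes to 12.7 kcal/mol.

Now the question of sequence. Along the path C7-C8 changes before C3-O5, and along the path the bonds change in one stage. You can put a place on each of the two: C7-C8 is half changed at 33% of the stretch of the path in which the bonds change, and C3-O5 is half changed at 73% of that stretch.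

Now turn to the far side of the saddle point, and watch the carbon-oxygen bond that closes the ring, C3-O5, beside its partner C7-C8. At 74% of the stretch of the path in which the bonds change the electronic energy at B3LYP-D3(BJ)/def2-SVP in the gas phase is 2.5 kcal/mol above the complex of the two partners, with C7-C8 at 1.54 Å (bond order 0.89), C3-O5 at 1.89 Å (0.51). At 74% of that stretch the path is not yet at its end: the energy there lies 35.2 kcal/mol above the minimum at the product end of the path. The calculation gives a -32.7 kcal/mol reaction energy in electronic energy between the minima at the two ends of the path at B3LYP-D3(BJ)/def2-SVP in the gas phase.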